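`COc1ccccc1[C:3]1=[C:8](C(F)(F)F)[CH2:1][C:7](=[O:6])[CH2:2]1`

As drawn, two groups stand on the reacting framework: a trifluoromethyl group on C8 and an ortho-methoxyphenyl group on C3, and these two ring carbons share the ring's carbon-carbon double bond. The step as drawn is `COc1ccccc1[C:3]1=[C:8](C(F)(F)F)[CH2:1][C:7](=[O:6])[CH2:2]1>>COc1ccccc1[C:3]([C:8](C(F)(F)F)=[CH2:1])=[CH2:2].[C-:7]#[O+:6]`. The step drawn here, read from left to right, is a cheletropic loss of carbon monoxide from a cyclic ketone to a diene.

The reactant, `COc1ccccc1C1=C(C(F)(F)F)CC(=O)C1`, is a five-membered carbocycle that holds one ketone group and one carbon-carbon double bond. The product side holds two separate molecules: the open-chain diene `C=C(C(=C)C(F)(F)F)c1ccccc1OC` and carbon monoxide, `[C-]#[O+]`.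

In the reactant, C7 is the carbonyl carbon and O6 is its oxygen. Two methylene carbons flank C7: C1, which links it to C8, and C2, which links it to C3. The bonds that are gone on the product side are these two links to the carbonyl carbon: C1-C7 breaks, and C2-C7 breaks. The drawing shows no new bond between atoms that were apart in the reactant; C7 and O6 leave as one molecule, and the four remaining carbons of the ring make up the open chain. Within that chain, C1-C8 rises to a double bond, C3-C2 rises to a double bond, and C8-C3 drops to a single bond. C1 and C2 are the two methylene ends of the diene, and each substituent stands on an inner carbon. The link between C7 and O6, a double bond in the ketone, is drawn as a triple bond in carbon monoxide, with a formal negative charge on C7 and a formal positive charge on O6.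

Each reaction energy is taken between the separate, relaxed molecules of the two sides; electronic energies in the gas phase are used throughout; one set of geometries, optimised at B3LYP-D3(BJ)/def2-SVP, serves both levels. For this step the calculation gives a reaction energy of 33.2 kcal/mol at B3LYP-D3(BJ)/def2-SVP and of 26.5 kcal/mol at ωB97M-V/def2-TZVP; that is a shift of -6.7 kcal/mol. Over 454 counted steps of this class, the shift has its median at -4.6 kcal/mol; -6.5 kcal/mol to -3.4 kcal/mol holds eight of ten; among those counted, this step lies under that span. With a further step of this class in hand, its reaction energy at B3LYP-D3(BJ)/def2-SVP less 4.6 kcal/mol stands for the one at ωB97M-V/def2-TZVP, allowing 1.9 kcal/mol (how far the span above reaches from its median); what the margin covers is the shift's spread among the counted steps, not the error of either level. Applied to this step, the rule turns 33.2 kcal/mol into 28.6 kcal/mol (less 4.6 kcal/mol), where ωB97M-V/def2-TZVP gives 26.5 kcal/mol; the difference, 2.1 kcal/mol, is outside the margin.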